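The cyanomethyl member is drawn as `COC(=O)C[C:7]#[N+:9][S-:8].C/[CH:5]=[CH:2]/CC#N>>COC(=O)C[C:7]1=[N:9][S:8][C@@H:2](CC#N)[C@@H:5]1C`, and the formyl member as `COC(=O)C[C:7]#[N+:9][S-:8].C/[CH:5]=[CH:2]/C=O>>COC(=O)C[C:7]1=[N:9][S:8][C@@H:2](C=O)[C@@H:5]1C`. The two reactions shown share their class: either one, taken from left to right as drawn, is a 1,3-dipolar cycloaddition of a nitrile sulfide to an alkene.

The single change between the two structures is one group: a cyanomethyl group in the cyanomethyl member, a formyl group in the formyl member. On the left-hand side of each reaction stand two molecules. One is the nitrile sulfide, in which a methylene carbon bearing the methyl ester group is attached to C7, C7 is triply bonded to N9, and S8 ends the chain on N9, with formal charges on N9 and S8. The other is the alkene, with its double bond C5-C2 and a methyl group on C5. On the right-hand side of each reaction stands one molecule with a five-membered ring and no formal charges. Its ring consists of C7, N9, S8, C2 and C5. The right-hand side has two bonds that the left-hand side has not, C7-C5 and S8-C2. C7-N9, triple on the left-hand side, is double on the right-hand side, and C5-C2 drops to a single bond. The changed group sits directly on C2, an atom whose bonds change: on the left-hand side on a carbon of the double bond, on the right-hand side on a ring carbon bonded to S8 and C5.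

Reaction energies are ranked with their signs, the more negative being the lower, and not ranked at 1.0 kcal/mol or less apart; for both members the reaction energy is taken between the separate, relaxed molecules of the two sides, right-hand side less left-hand side; structures are not part of the comparison: reactants and products are the gas-phase ones in both media; the level B3LYP-D3(BJ)/def2-SVP and electronic energy are common to the four reaction energies. Taken in the gas phase, the reaction energy is -49.2 kcal/mol in the cyanomethyl member's case and -44.2 kcal/mol in the formyl member's, so that the cyanomethyl member lies 5.0 kcal/mol lower. In a conductor-like polarizable continuum model of toluene, -47.2 kcal/mol is computed as the reaction energy of the cyanomethyl member, -41.6 kcal/mol as that of the formyl member: a difference of 5.6 kcal/mol, and the cyanomethyl member lies lower. The difference, the formyl member's reaction energy less the cyanomethyl member's, is what a formal exchange would cost or give: the formyl member's reaction forwards together with the cyanomethyl member's backwards. As the medium changes, the cyanomethyl member's reaction energy shifts by +2.0 kcal/mol, the formyl member's by +2.6 kcal/mol; the difference between the two changes by 0.6 kcal/mol, from +5.0 kcal/mol to +5.6 kcal/mol. Within the class (1,131 counted pairs from 621 reactions), a pair's difference changes by a median of 0.4 kcal/mol, against 1.4 kcal/mol for a reaction energy alone, both as sizes; in eight pairs out of ten the change is 0.8 kcal/mol or less; ranking is possible in the gas phase for 879 pairs: in the conductor-like model of toluene the ranking comes out the same in 854, opposite in 1, too close to call in 24; this pair is part of that count. If a further pair from the class is to be judged, the difference in the conductor-like model of toluene can be put equal to the one in the gas phase, a rule that is off by 0.8 kcal/mol or less eight times out of ten; the ranking is kept in 854 of 879 ranked pairs; one reaction energy alone shifts by 1.4 kcal/mol in the median, at least double the 0.4 kcal/mol of a difference; agreement between the two settings is counted; the accuracy of the continuum model is a separate matter. In this pair the difference changes by 0.6 kcal/mol, within the rule's 0.8 kcal/mol; the cyanomethyl member stays the lower member, in the gas phase and in the conductor-like model of toluene.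

How often such an estimate holds was counted on some computed cases of the class; for further cases it may hold less often.

With the geometries unchanged, a better level, ωB97M-V/def2-TZVP, gives gas-phase reaction energies of -55.3 kcal/mol for the cyanomethyl member and -51.4 kcal/mol for the formyl member.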